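`O=[C:3]1[CH2:4][CH2:8][C@@H:7]1O`

Look at the ring of four carbon atoms, C3, C4, C8 and C7, for every bond that changes lies in it. The starting molecule is `O=[C:3]1[CH2:4][CH2:8][C@@H:7]1O`: C3 is the carbonyl carbon, C7 next to it carries the hydroxyl group, and C4 and C8 are the two methylene carbons. What comes out? Two fragments, `[CH2:4]=[CH2:8]` and `O=[C:3]=[CH:7]O`. Read the changes off the drawings. C7-C8 breaks, and C4-C3 breaks. C8-C4 rises to a double bond in the two-carbon fragment. C7-C3 rises to a double bond in the fragment that keeps both oxygen atoms. At the saddle point the reacting atoms form a ring of four atoms, the same four carbons you began with.

Where do the structures come from? The saddle point and the minima on both sides of it were optimised at B3LYP-D3(BJ)/def2-SVP in the gas phase, and every other level you will hear about is a single point on those structures. Before any energy, you need the convention: unless something else is named, an energy here is an electronic energy at B3LYP-D3(BJ)/def2-SVP in the gas phase, and a barrier is counted from the minimum at the reactant end of the path.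

Now the questions. How high is the climb when two ring bonds are given up in the same step? Where does the product end of the path lie against the reactant end? And how much does each number move when the level changes?

Start with the geometry's own level. For the climb the calculation gives a 46.7 kcal/mol barrier in electronic energy above the minimum at the reactant end of the path at B3LYP-D3(BJ)/def2-SVP in the gas phase. For the two ends of the path it gives a reaction energy of 36.7 kcal/mol in electronic energy between the minima at the two ends of the path at B3LYP-D3(BJ)/def2-SVP in the gas phase.

Take the next level on the same structures. There the calculation gives a 48.9 kcal/mol barrier in electronic energy above the minimum at the reactant end of the path at M06-2X/def2-TZVP//B3LYP-D3(BJ)/def2-SVP in the gas phase. What is the shift? Set against B3LYP-D3(BJ)/def2-SVP, M06-2X/def2-TZVP//B3LYP-D3(BJ)/def2-SVP raises the barrier, counted from the minimum at the reactant end of the path, by 2.2 kcal/mol, both in electronic energy in the gas phase. Beside that barrier stands a reaction energy of 36.3 kcal/mol in electronic energy between the minima at the two ends of the path at M06-2X/def2-TZVP//B3LYP-D3(BJ)/def2-SVP in the gas phase.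

One level remains. For the two ends of the path the calculation gives a reaction energy of 37.8 kcal/mol in electronic energy between the minima at the two ends of the path at ωB97M-V/def2-TZVP//B3LYP-D3(BJ)/def2-SVP in the gas phase. For the climb it gives a 51.3 kcal/mol barrier in electronic energy above the minimum at the reactant end of the path at ωB97M-V/def2-TZVP//B3LYP-D3(BJ)/def2-SVP in the gas phase. And the shift this time? Set against B3LYP-D3(BJ)/def2-SVP, ωB97M-V/def2-TZVP//B3LYP-D3(BJ)/def2-SVP raises the barrier, counted from the minimum at the reactant end of the path, by 4.6 kcal/mol, both in electronic energy in the gas phase.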